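The starting structure, `CC[C@@]1(C(F)(F)F)CC(=O)O1`, is a four-membered lactone. In the labelled form, `CC[C@@:3]1(C(F)(F)F)[CH2:8][C:1](=O)[O:7]1`, C3 carries an ethyl group and a trifluoromethyl group and is bonded to the ring oxygen O7 and to the methylene carbon C8. C1 is the carbonyl carbon of the ring, joined to C8 on one side and to O7 on the other. The ethyl and trifluoromethyl groups both sit on C3, and no other ring atom bears a carbon substituent. Neither group takes part in the bonds that change.

A ring of this kind can fall into two molecules by losing two bonds that stand opposite each other, and that allows two pairings. The first is the loss of a ketene, `CC[C@@:3]1(C(F)(F)F)[CH2:8][C:1](=O)[O:7]1>>CC[C:3](C(F)(F)F)=[O:7].O=[C:1]=[CH2:8]`. Here C8-C3 breaks and O7-C1 breaks; C3-O7 rises to a double bond in a ketone that keeps the ethyl and trifluoromethyl groups, and C8-C1 rises to a double bond in the ketene. The second is the loss of carbon dioxide, `CC[C@:3]1(C(F)(F)F)[CH2:8][C:1](=O)[O:7]1>>CC[C:3](C(F)(F)F)=[CH2:8].O=[C:1]=[O:7]`. Here C8-C1 breaks and C3-O7 breaks; C8-C3 rises to a double bond in a terminal alkene, and O7-C1 rises to a double bond in carbon dioxide, where C1 keeps both of its oxygens. The same four ring bonds are involved on both paths, and those that break on one gain order on the other. The lactones drawn for the two paths are mirror images, but either enantiomer can take either path.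

The forecaster reasoned that carbon dioxide would be an exceptionally stable fragment and that the alkene would be an ordinary double bond. It reasoned that the loss of carbon dioxide should be strongly downhill, with a transition state that would borrow some of that stabilization. The forecaster thought that ketene would be a reactive cumulene. It thought that the trifluoromethyl group on the new carbonyl carbon would destabilize the ketone. The forecaster expected that the ketene path would lead to a less favourable product pair and a higher transition state. It argued that the trifluoromethyl penalty at C3 would apply on both paths and would distinguish neither. The forecaster expected that the loss of carbon dioxide would have the lower barrier, and that the gap between the paths would be clear.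

Barriers are counted from the reactant at its lowest located minimum; unless something else is named they are given in electronic energy, in the gas phase, at ωB97M-V/def2-TZVP//B3LYP-D3(BJ)/def2-SVP. On the ordering of the barriers, the blind forecast that the loss of carbon dioxide path would have the lower barrier holds: the barrier in electronic energy above the reactant at its lowest located minimum at ωB97M-V/def2-TZVP//B3LYP-D3(BJ)/def2-SVP in the gas phase on the loss of carbon dioxide path, 44.6 kcal/mol, is lower than that on the loss of a ketene path, 59.5 kcal/mol. The blind forecast of 10.0 kcal/mol for the gap by which the loss of carbon dioxide path would lie below the other, both barriers taken in electronic energy above the reactant at its lowest located minimum at ωB97M-V/def2-TZVP//B3LYP-D3(BJ)/def2-SVP in the gas phase, came out 4.9 kcal/mol too small.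

The calculation locates one saddle point for each path. One optimised structure has lengths of 2.14 Å for C8-C3 and 1.91 Å for O7-C1 at the transition state of the loss of a ketene path. The other has lengths of 1.80 Å for C8-C1 and 2.13 Å for C3-O7 at the transition state of the loss of carbon dioxide path.

Between the two barriers, the barrier in electronic energy above the reactant at its lowest located minimum at ωB97M-V/def2-TZVP//B3LYP-D3(BJ)/def2-SVP in the gas phase of the loss of carbon dioxide path lies 14.9 kcal/mol below that of the loss of a ketene path. The loss of carbon dioxide path is favoured over the loss of a ketene path, of the paths computed. The two product pairs can be set side by side as well: the reaction energy in electronic energy between the separate, relaxed molecules of the two sides at ωB97M-V/def2-TZVP//B3LYP-D3(BJ)/def2-SVP in the gas phase on the loss of carbon dioxide path, -8.3 kcal/mol, is lower than that on the loss of a ketene path, 33.1 kcal/mol.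

The bond orders are of Wiberg's kind, in the IAO basis, at B3LYP-D3(BJ)/def2-SVP. By that measure, the mean share of their change in bond order that the two breaking bonds have made at the transition state of the loss of a ketene path, 64%, and that at the transition state of the loss of carbon dioxide path, 61%, are about the same. The balance between the two breaking bonds is a separate question: the synchronicity at the transition state of the loss of carbon dioxide path, 0.72, is smaller than that at the transition state of the loss of a ketene path, 0.95. At the transition state of the loss of carbon dioxide path, C3-O7 is further along than C8-C1. As for position along each path, the transition state is late in both paths. Last, a second pair of barriers stands beside the first: the barrier in electronic energy above the reactant at its lowest located minimum at B3LYP-D3(BJ)/def2-SVP in the gas phase on the loss of a ketene path, 56.0 kcal/mol, is higher than that on the loss of carbon dioxide path, 39.3 kcal/mol.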